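`CC(C)C[C@H:5]([CH:6]=[CH2:1])[N+:2](C)(C)[O-:4]`

Which number do people mean when they quote "the barrier" of this rearrangement?

Start with the bonds: C1-O4 forms and C5-N2 breaks. In the same step, C6-C5 rises to a double bond and C1-C6 drops to a single bond. In the reactant, `[CH2:1]=[CH:6][C@@H:5](CC(C)C)[N+:2](C)(C)[O-:4]`, N2 carries the positive formal charge and holds two methyl groups, O4 and C5. O4 carries the negative formal charge. C5 also bears a branched alkyl chain, and C6 and C1 are the alkene carbons. In the product, `CC(C)C/[CH:5]=[CH:6]/[CH2:1][O:4][N:2](C)C`, neither N2 nor O4 has a formal charge. O4 is still joined to N2 and is now joined to C1 as well. Across the three-carbon unit C5, C6, C1, nitrogen departs from one end and oxygen arrives at the other.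

A barrier is a difference between two points, and the saddle point is only one of them. How high does that saddle point stand? From which point is its height counted? What happens to the height when the same structures are treated at other levels of theory?

We need a convention for the energies. Energies are given in electronic energy at ωB97M-V/def2-TZVP//B3LYP-D3(BJ)/def2-SVP in the gas phase, unless something else is named, and a barrier is counted from the reactant at its lowest located minimum. For this rearrangement, the calculation arrives at a barrier of 20.7 kcal/mol in electronic energy above the reactant at its lowest located minimum at ωB97M-V/def2-TZVP//B3LYP-D3(BJ)/def2-SVP in the gas phase.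

There is another possible starting point: the minimum reached by following the path down from the saddle point toward the reactant side. Counted from there, the same saddle point has a barrier of 16.1 kcal/mol in electronic energy above the minimum at the reactant end of the path at ωB97M-V/def2-TZVP//B3LYP-D3(BJ)/def2-SVP in the gas phase.

Now turn to the level of theory. Keeping the structures of the saddle point and of the minima on both sides as B3LYP-D3(BJ)/def2-SVP gave them, the barrier in electronic energy above the reactant at its lowest located minimum in the gas phase is 10.1 kcal/mol at B3LYP-D3(BJ)/def2-SVP, 20.0 kcal/mol at M06-2X/6-31G(d), 13.0 kcal/mol at PBE0-D3(BJ)/def2-SVP and 20.7 kcal/mol at ωB97M-V/def2-TZVP. Each of two levels can also be set directly beside the one that supplied the geometries. Set against B3LYP-D3(BJ)/def2-SVP, M06-2X/6-31G(d)//B3LYP-D3(BJ)/def2-SVP raises the barrier, counted from the reactant at its lowest located minimum, by 9.8 kcal/mol, both in electronic energy in the gas phase. Likewise, set against B3LYP-D3(BJ)/def2-SVP, PBE0-D3(BJ)/def2-SVP//B3LYP-D3(BJ)/def2-SVP raises the barrier, counted from the reactant at its lowest located minimum, by 2.9 kcal/mol, both in electronic energy in the gas phase.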